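`Cl/[CH:1]=[CH:4]/[CH:9]=[CH2:3].CC(=O)OC[CH:6]=[O:2]`

Question: what does the group on C6 do to the barrier and the transition state when one diene adds to an aldehyde that carries acetoxymethyl in one reaction and difluoromethyl in the other?

The acetoxymethyl member is drawn as `Cl/[CH:1]=[CH:4]/[CH:9]=[CH2:3].CC(=O)OC[CH:6]=[O:2]>>CC(=O)OC[C@H:6]1[CH2:3][CH:9]=[CH:4][C@H:1](Cl)[O:2]1`, and the difluoromethyl member as `Cl/[CH:1]=[CH:4]/[CH:9]=[CH2:3].FC(F)[CH:6]=[O:2]>>FC(F)[C@@H:6]1[CH2:3][CH:9]=[CH:4][C@@H:1](Cl)[O:2]1`. Both start from the diene `[CH2:3]=[CH:9]/[CH:4]=[CH:1]/Cl`, which carries chlorine on its terminal carbon C1 and ends at the other side in the methylene carbon C3. The aldehydes are `CC(=O)OC[CH:6]=[O:2]` and `[O:2]=[CH:6]C(F)F`. In the first, a methylene group links C6 to the ester oxygen; in the second, the carbon attached to C6 bears both fluorines. The varied group thus stands directly on C6, an atom that gains a bond. Two bonds form, C3-C6 and C1-O2, and a ring of six atoms closes. C9-C4 rises to a double bond, while C3-C9, C4-C1 and C6-O2 each drop to a single bond.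

From the structures one would expect the diene's filled orbital to give density to the empty orbital of the carbonyl. The forecaster reasoned that a lower empty orbital would mean a lower barrier. It reasoned that the two fluorines would pull density off the carbonyl and make C6 more electrophilic. The forecaster judged that the acetoxymethyl group would be a weaker inductive acceptor. The forecaster concluded that the difluoromethyl member would have the lower barrier, and it also estimated the size of the gap.

What follows is electronic energy at ωB97M-V/def2-TZVP on geometries from B3LYP-D3(BJ)/def2-SVP in the gas phase, with each barrier counted from the separated molecules, wherever nothing else is named. Each member's transition state is the exo one; the endo paths are not compared here. The blind forecast that the difluoromethyl member would have the lower barrier holds: the barrier in electronic energy above the separated molecules at ωB97M-V/def2-TZVP//B3LYP-D3(BJ)/def2-SVP in the gas phase for the difluoromethyl member, 18.7 kcal/mol, is lower than that for the acetoxymethyl member, 24.8 kcal/mol. On the size of the gap, the blind forecast of 3.0 kcal/mol for the gap by which the difluoromethyl member would lie below the other, both barriers taken in electronic energy above the separated molecules at ωB97M-V/def2-TZVP//B3LYP-D3(BJ)/def2-SVP in the gas phase, came out 3.1 kcal/mol too small. In the calculation, the barrier in electronic energy above the separated molecules at ωB97M-V/def2-TZVP//B3LYP-D3(BJ)/def2-SVP in the gas phase of the acetoxymethyl member lies 6.1 kcal/mol above that of the difluoromethyl member.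

Now the transition states, one bond at a time. By bond order is meant the Wiberg bond order in the IAO basis, at B3LYP-D3(BJ)/def2-SVP. The varied group stands on C6, and the question goes to C3-C6, the forming bond at that atom. The acetoxymethyl member shows 2.03 Å for C3-C6 and 2.07 Å for C1-O2 at the transition state of the acetoxymethyl member. The difluoromethyl member shows 2.02 Å for C3-C6 and 2.12 Å for C1-O2 at the transition state of the difluoromethyl member. The two members are about the same in the C3-C6 distance, the mean share of their change in bond order that the two forming bonds have made and the synchronicity, all at the transition state.

The other forming bond joins the chlorine-bearing carbon to the aldehyde oxygen. For this bond, C1-O2 at the transition state of the difluoromethyl member, 2.12 Å, is longer than that bond at the transition state of the acetoxymethyl member, 2.07 Å. Within each member, at the transition state of the acetoxymethyl member, C3-C6 is further along than C1-O2, and C3-C6 is further along than C1-O2 at the transition state of the difluoromethyl member. On the position along the path, the transition state is early in both members.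

The products are `CC(=O)OC[C@H]1CC=C[C@H](Cl)O1` and `FC(F)[C@@H]1CC=C[C@@H](Cl)O1`. At the end of the step, the reaction energy in electronic energy between the separate, relaxed molecules of the two sides at ωB97M-V/def2-TZVP//B3LYP-D3(BJ)/def2-SVP in the gas phase for the difluoromethyl member, -38.5 kcal/mol, is lower than that for the acetoxymethyl member, -33.9 kcal/mol. Back at the barriers, the barrier in electronic energy above the separated molecules at B3LYP-D3(BJ)/def2-SVP in the gas phase for the acetoxymethyl member, 19.3 kcal/mol, is higher than that for the difluoromethyl member, 12.4 kcal/mol.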